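Begin with the ring of five reacting atoms at the transition state of this reaction: `CC[N+:3](=[CH2:5])[O-:8].O=C1OC[CH:1]=[CH:9]1>>CC[N:3]1[CH2:5][C@H:1]2COC(=O)[C@H:9]2[O:8]1`. Which atoms are they? C5, N3 and O8 belong to the nitrone `C=[N+]([O-])CC`, and C1 and C9 belong to the lactone `O=C1C=CCO1`; the transition state is exo.

Take the nitrone as drawn. C5 is a methylene carbon, joined to N3 by a double bond. N3 carries an ethyl group and a formal positive charge, and O8, bonded to N3, carries a formal negative charge. So you have a chain of three atoms, and its two ends, C5 and O8, are the atoms that take new bonds.

Now the lactone. Its ring as drawn has five atoms: the carbonyl carbon, the ring oxygen, a methylene carbon, C1 and C9. C1 and C9 share the double bond; C9 is bonded to the carbonyl carbon, and C1 to the ring methylene carbon.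

What has to happen to reach the product, `CC[N:3]1[CH2:5][C@H:1]2COC(=O)[C@H:9]2[O:8]1`? Read the connections off it. C5 is bonded to C1, so C5-C1 forms. O8 is bonded to C9, so O8-C9 forms. That places the oxygen of the nitrone on the carbon next to the carbonyl group, and the methylene end of the nitrone on the carbon next to the ring methylene. Each of C5-N3 and C1-C9 drops to a single bond, all in the same step.

Where do the formal charges go? The product as drawn has none. A new ring runs from N3 through C5, C1, C9 and O8 back to N3, and it shares C1-C9 with the lactone ring. The drawn product marks C1 and C9 as stereocentres, each with one hydrogen.

How high is the pass into this product?

Each number in a solvent rests on single points at the gas-phase geometries, in electronic energy at B3LYP-D3(BJ)/def2-SVP, and is set against the gas phase; the barrier is counted from the complex of the two partners; up to 0.5 kcal/mol counts as about the same.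

The calculation finds a barrier of 11.7 kcal/mol in the gas phase for this step.

For acetonitrile, the conductor-like model raises the barrier by 0.7 kcal/mol; SMD raises it by 0.2 kcal/mol: the second counts as about the same as in the gas phase.

For toluene, the conductor-like model raises the barrier by 0.4 kcal/mol; SMD raises it by 0.3 kcal/mol: both count as about the same as in the gas phase.

Acetonitrile and toluene leave the barrier about where the other does, 0.3 kcal/mol apart, both in the conductor-like model.

Charges are IAO charges.

The labelled atoms are C5, N3 and O8 of the nitrone and C1 and C9 of the lactone, and at them C5-C1 and O8-C9 form, and C5-N3 and C1-C9 drop to single bonds.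

Signs aside, the labelled atoms bear 0.27 e less charge at the transition state than at the reactant end of the path.

Take 100 steps computed alike whose labelled atoms bear over 0.10 e less charge, signs aside, at the transition state: acetonitrile in the conductor-like model lowers the barrier in 31 of them, leaves it about the same in 36 and raises it in 33; this step is among the 33 with the higher barrier; in SMD acetonitrile leaves this step's barrier about the same.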